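`Fc1ccccc1/[N:1]=[CH:6]/[C:9]1=[C:3]([CH3:4])CCC1>>Fc1ccccc1[NH:1]/[CH:6]=[C:9]1/CCC[C:3]1=[CH2:4]`

`Fc1c(F)c(F)c(/[N:1]=[CH:6]/[C:9]2=[C:3]([CH3:4])CCC2)c(F)c1F>>Fc1c(F)c(F)c([NH:1]/[CH:6]=[C:9]2/CCC[C:3]2=[CH2:4])c(F)c1F`

The two reactions drawn here belong to one class: read from left to right, each is a [1,5] sigmatropic shift of hydrogen from a methyl group, cis to the imine carbon and facing the lone pair of nitrogen, to the nitrogen of a 1-azadiene, giving a dienamine.

Same in both reactions: the carbon skeleton that reacts. Each reactant holds a five-membered carbon ring with one double bond in it. That double bond joins C3 and C9, two neighbouring ring atoms; the other three ring atoms are methylene groups. C3 carries the methyl carbon C4, and C4 carries the hydrogen H4 that moves. C9 carries the imine carbon C6, which is double-bonded to N1.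

The bond changes are the same for both members. H4-N1 forms and H4-C4 breaks. C4-C3 rises to a double bond, C9-C6 rises to a double bond, C3-C9 drops to a single bond, and C6-N1 drops to a single bond.

The one group that differs is the aryl group on N1, and it sits directly on a reacting atom: N1 is the atom that gains the bond to the former H4. In the 2-fluorophenyl member this group is a benzene ring with a single fluorine, on the ring carbon next to the one bonded to N1. In the pentafluorophenyl member, all five ring carbons other than the one bonded to N1 carry fluorine.

In each product, N1 bears the former H4, the aryl group and C6, and both carbon-carbon double bonds lie outside the ring, with C4 as a methylene end.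

One set of geometries, from B3LYP-D3(BJ)/def2-SVP, serves both kinds of energy, and the harmonic frequencies come from there too; the two barriers have the same kind of zero: the reactant at its lowest located minimum; which barrier is the lower is said only for gaps over 1.0 kcal/mol; the level and the medium stay the same throughout: B3LYP-D3(BJ)/def2-SVP, in the gas phase; a zero-point-corrected energy holds the electronic energy and the zero-point energy of the harmonic vibrations.

The barriers in electronic energy are 28.1 kcal/mol for the 2-fluorophenyl member and 26.2 kcal/mol for the pentafluorophenyl member; the gap is 1.9 kcal/mol, and the lower barrier is the pentafluorophenyl member's.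

In the zero-point-corrected energy one finds a barrier of 25.3 kcal/mol for the 2-fluorophenyl member and of 23.6 kcal/mol for the pentafluorophenyl member: the pentafluorophenyl member has the lower barrier, by 1.7 kcal/mol.

With the change of the kind of energy the 2-fluorophenyl member's barrier moves by -2.8 kcal/mol and the pentafluorophenyl member's by -2.6 kcal/mol: the gap (the pentafluorophenyl member's barrier less the 2-fluorophenyl member's) goes from -1.9 kcal/mol to -1.7 kcal/mol and so moves by 0.2 kcal/mol.

Taking the counted pairs of the class together, 59 pairs of 47 reactions, the same change of the kind of energy moves a barrier by 2.8 kcal/mol in the median and a pair's gap by 0.1 kcal/mol, sizes without sign; eight of ten gaps move by 0.2 kcal/mol or less; among the 44 pairs with a called gap in electronic energy the order is the same in the zero-point-corrected energy for 43, the other way round for none and too close to call for 1; this pair is one of those counted.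

With a further pair of the class in view, the gap in the zero-point-corrected energy is estimated as the gap in electronic energy, plus or minus 0.2 kcal/mol in eight cases of ten; the barriers themselves move at least twice as far: 2.8 kcal/mol in the median against 0.1 kcal/mol; how true the harmonic treatment is lies outside these numbers.

Worked on this pair: a move of 0.2 kcal/mol, within the allowance of 0.2 kcal/mol; the pair's order holds: the pentafluorophenyl member has the lower barrier in electronic energy and in the zero-point-corrected energy.

How often such an estimate holds was counted on some computed cases of the class; for further cases it may hold less often.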